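As drawn in `CO[C:1]1=[CH:2][CH:9]=[CH:4]CC1.C[C:3]#[C:8]C#N>>CO[C@@:1]12CC[C@@H:4]([CH:9]=[CH:2]1)[C:8](C#N)=[C:3]2C`, C1 carries a methoxy group, C3 a methyl group, C8 a cyano group and C4 a hydrogen. As drawn, from left to right, this step is a Diels-Alder reaction with an alkyne as the dienophile. The diene is a cyclohexadiene: the carbon run C1, C2, C9, C4 is closed into a six-membered ring by two methylene groups, with C1-C2 and C9-C4 as its double bonds. The alkyne partner is a nitrile, with C3-C8 as its carbon-carbon triple bond. The right-hand side holds one molecule, a bridged bicyclic diene. C1 and C4 are its bridgeheads, and both are drawn as stereocentres. Three bridges of two carbons each link them: the two methylene groups, the pair C2 and C9, and the pair C3 and C8. Two bonds form, C1-C3 and C4-C8. They pair the methoxy-bearing C1 with the methyl-bearing C3, and the hydrogen-bearing C4 with the cyano-bearing C8. C1-C2 and C9-C4 each drop to a single bond. C2-C9 rises to a double bond. C3-C8 drops to a double bond. No bond is gone on the product side: among the old bonds, the changes are changes of order. The energies are electronic, in the gas phase; reaction energies are differences between the separate, relaxed molecules of the two sides; one set of geometries, optimised at B3LYP-D3(BJ)/def2-SVP, serves both levels. From B3LYP-D3(BJ)/def2-SVP to B3LYP-D3(BJ)/def2-TZVP this step's reaction energy goes from -43.3 kcal/mol to -37.1 kcal/mol: the reaction energy shifts by +6.2 kcal/mol. In this class, with 121 steps counted, the shift has its median at +5.7 kcal/mol; +4.9 kcal/mol to +8.3 kcal/mol holds eight of ten; among those counted, this step lies inside that span. For a further step of this class, the reaction energy at B3LYP-D3(BJ)/def2-TZVP is estimated as the one at B3LYP-D3(BJ)/def2-SVP plus 5.7 kcal/mol, allowing 2.6 kcal/mol, that span's farthest reach from its median; that margin is on the change of level alone. This step by the rule: -43.3 kcal/mol plus 5.7 kcal/mol comes to -37.6 kcal/mol, against -37.1 kcal/mol at B3LYP-D3(BJ)/def2-TZVP; the two values lie 0.5 kcal/mol apart, inside the margin.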